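I start with the drawing. `COC(=O)[C:7](=[N+:5]=[N-:2])S(C)(=O)=O` is a diazo compound. Its carbon C7 carries an ester group and a methylsulfonyl group. C7 is bonded to N5, and N5 to the end nitrogen N2. I commit to C7 and N2 as the two atoms that take on new bonds. The partner, `[CH:1]#[C:8]C`, is propyne. Its two alkyne carbons are distinct: C8 bears the methyl group, and C1 bears a hydrogen.

So two pairings exist. C7 can meet C8 while N2 meets C1, and that is the substituted carbon at carbon path: `COC(=O)[C:7](S(C)(=O)=O)=[N+:5]=[N-:2].C[C:8]#[CH:1]>>COC(=O)[C@@:7]1(S(C)(=O)=O)[N:5]=[N:2][CH:1]=[C:8]1C`. Or C7 can meet C1 while N2 meets C8, and that is the substituted carbon at nitrogen path: `COC(=O)[C:7](S(C)(=O)=O)=[N+:5]=[N-:2].C[C:8]#[CH:1]>>COC(=O)[C@@:7]1(S(C)(=O)=O)[N:5]=[N:2][C:8](C)=[CH:1]1`.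

Either way two bonds form and a five-membered ring closes. C7 keeps both of its groups and becomes a ring carbon. On the first path C7-C8 and N2-C1 are the new bonds, and the methyl group stands on the ring carbon next to C7. On the second path C7-C1 and N2-C8 are the new bonds, and the methyl group stands on the ring carbon next to N2. On both paths C7-N5 drops to a single bond, and C1-C8 drops from a triple to a double bond.

What would someone expect from the structures alone? The forecaster reasoned that the ester and sulfonyl groups would make the diazo compound the electrophilic partner. It reasoned, probably mistakenly, that the empty orbital of that partner would have its largest lobe on C7; in such a diazo compound that orbital is usually larger on N2 than on C7. It expected the filled orbital of propyne to have its larger lobe on C1, with a smaller one on C8. The forecaster argued that the best orbital match would therefore pair C7 with C1 and N2 with C8. It expected that bringing the methyl-bearing C8 up to C7 would add repulsion. The forecaster expected that the substituted carbon at nitrogen path would have the lower barrier.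

Energies are given in electronic energy at ωB97M-V/def2-TZVP//B3LYP-D3(BJ)/def2-SVP in the gas phase and a barrier is counted from the separated molecules, unless something else is named. The blind forecast that the substituted carbon at nitrogen path would have the lower barrier does not hold: the barrier in electronic energy above the separated molecules at ωB97M-V/def2-TZVP//B3LYP-D3(BJ)/def2-SVP in the gas phase on the substituted carbon at nitrogen path, 21.9 kcal/mol, and that on the substituted carbon at carbon path, 21.8 kcal/mol, are about the same.

Now the gap itself. The barrier in electronic energy above the separated molecules at ωB97M-V/def2-TZVP//B3LYP-D3(BJ)/def2-SVP in the gas phase of the substituted carbon at carbon path and that of the substituted carbon at nitrogen path lie 0.1 kcal/mol apart, which counts as about the same. The substituted carbon at carbon path and the substituted carbon at nitrogen path lie too close to name a winner.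

I move to the product end of each path. There, the reaction energy in electronic energy between the separate, relaxed molecules of the two sides at ωB97M-V/def2-TZVP//B3LYP-D3(BJ)/def2-SVP in the gas phase on the substituted carbon at nitrogen path, -48.3 kcal/mol, and that on the substituted carbon at carbon path, -48.0 kcal/mol, are about the same.

Next come the transition states. On both paths the reacting atoms form a ring of five atoms, and the carbonyl group on C7 is s-trans. I fix one convention before reading them: by bond order is meant the Wiberg bond order in the IAO basis, by charge the IAO charge, at B3LYP-D3(BJ)/def2-SVP. The transition state is early in both paths. The two paths are about the same in the mean share of their change in bond order that the two forming bonds have made and the synchronicity, all at the transition state.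

What differs, then? I look at the two ends of the diazo unit. At the carbon end, the charge on C7 at the transition state of the substituted carbon at carbon path, -0.30 e, is more negative than that at the transition state of the substituted carbon at nitrogen path, -0.25 e. At the nitrogen end, the charge on N2 at the transition state of the substituted carbon at carbon path, -0.01 e, is more positive than that at the transition state of the substituted carbon at nitrogen path, -0.04 e.

The alkyne carbons come next. The substituted carbon at carbon path has C8 with a charge of 0.00 e at the transition state of the substituted carbon at carbon path and C1 with a charge of -0.23 e. The substituted carbon at nitrogen path has C1 with a charge of -0.25 e at the transition state of the substituted carbon at nitrogen path and C8 with a charge of -0.02 e.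

One check remains, with the functional and basis set used for the geometries. The barrier in electronic energy above the separated molecules at B3LYP-D3(BJ)/def2-SVP in the gas phase on the substituted carbon at nitrogen path, 16.1 kcal/mol, is higher than that on the substituted carbon at carbon path, 15.0 kcal/mol.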